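`C1CC1[N+:2]([CH-:7][CH:4]=[CH2:1])=[CH2:5]`

The question is how high the barrier of the step below is, and how that number depends on the kind of energy quoted and on the point from which it is counted. The nitrogen N2 carries a cyclopropyl group and a formal positive charge. It is drawn doubly bonded to C5, a methylene end, and singly bonded to C7, the carbon with the formal negative charge. C7 bears the vinyl group made up of C4 and the methylene end C1. The reaction as drawn is `C1CC1[N+:2]([CH-:7][CH:4]=[CH2:1])=[CH2:5]>>C1CC1[N:2]1[CH:7]=[CH:4][CH2:1][CH2:5]1`. C5-C1 forms, and this new bond joins the two methylene ends. The drawn product carries a five-membered ring with one nitrogen in it. In the drawing, C7-C4 rises to a double bond, N2-C5 drops to a single bond, and C4-C1 drops to a single bond. The step drawn here, read from left to right, is a 1,5-electrocyclisation of a C-vinyl azomethine ylide.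

How high is the saddle point on the way to this ring? What happens to that height as each thermal term enters? From which minimum is it counted? Energies are given in electronic energy at ωB97M-V/def2-TZVP//B3LYP-D3(BJ)/def2-SVP in the gas phase, unless something else is named, and a barrier is counted from the reactant at its lowest located minimum. The answer starts from the bare electronic energy, where the calculation finds a barrier in electronic energy above the reactant at its lowest located minimum at ωB97M-V/def2-TZVP//B3LYP-D3(BJ)/def2-SVP in the gas phase that comes to 9.3 kcal/mol. Zero-point energy is the vibrational energy that a molecule keeps even in its lowest vibrational state. With this term included, the step has a barrier in electronic energy with zero-point energy above the reactant at its lowest located minimum at ωB97M-V/def2-TZVP//B3LYP-D3(BJ)/def2-SVP in the gas phase that comes to 9.1 kcal/mol. Enthalpy comes next, with a barrier in enthalpy above the reactant at its lowest located minimum at ωB97M-V/def2-TZVP//B3LYP-D3(BJ)/def2-SVP in the gas phase that comes to 8.5 kcal/mol. For the free energy, the step shows a barrier in free energy (harmonic, 1 atm) above the reactant at its lowest located minimum at ωB97M-V/def2-TZVP//B3LYP-D3(BJ)/def2-SVP in the gas phase that comes to 9.7 kcal/mol. Going from electronic energy to free energy (harmonic, 1 atm) at B3LYP-D3(BJ)/def2-SVP in the gas phase moves the barrier, counted from the reactant at its lowest located minimum, by 0.4 kcal/mol, which counts as about the same. The treatment of the low modes is the next term, and here the step has a barrier in free energy (low modes after Grimme, 1 atm) above the reactant at its lowest located minimum at ωB97M-V/def2-TZVP//B3LYP-D3(BJ)/def2-SVP in the gas phase that comes to 9.6 kcal/mol. The standard state comes last, with a barrier in free energy (harmonic, 1 M) above the reactant at its lowest located minimum at ωB97M-V/def2-TZVP//B3LYP-D3(BJ)/def2-SVP in the gas phase that comes to 9.7 kcal/mol. Beside it stands a barrier in free energy (low modes after Grimme, 1 M) above the reactant at its lowest located minimum at ωB97M-V/def2-TZVP//B3LYP-D3(BJ)/def2-SVP in the gas phase that comes to 9.6 kcal/mol.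

That leaves the starting point of the count. The drawn reactant is one molecule. The minimum at the reactant end of the path is a starting point of its own, and from it the step has a barrier in electronic energy above the minimum at the reactant end of the path at ωB97M-V/def2-TZVP//B3LYP-D3(BJ)/def2-SVP in the gas phase that comes to 9.3 kcal/mol.

Where does the step lead? The step shows a -45.8 kcal/mol reaction energy in electronic energy between the minima at the two ends of the path at ωB97M-V/def2-TZVP//B3LYP-D3(BJ)/def2-SVP in the gas phase. The calculation also gives a -38.5 kcal/mol reaction energy in electronic energy between the minima at the two ends of the path at B3LYP-D3(BJ)/def2-SVP in the gas phase.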